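Let us put the two structures on the board, `O=C(C(F)(F)F)[C@@H:4]([CH:2]=[CH2:7])[O:9][C:8]#[N:1]` on the left and `O=C(C(F)(F)F)/[CH:4]=[CH:2]\[CH2:7][N:1]=[C:8]=[O:9]` on the right, and begin where the forecaster began. The forecaster thought of a sigmatropic shift in one motion. It pictured the oxygen end of the cyanate group letting go of the allylic carbon while the nitrogen end closes onto the terminal alkene carbon. The forecaster reasoned that the cyanate unit would stay close to linear through the rearrangement. It reasoned that the trifluoroacetyl group on C4 should make the carbon-oxygen bond easy to stretch, since charge and pi character building there could spread into the ketone carbonyl, though it was probably mistaken about the charge: a departing cyanate leaves positive charge behind, which such an acceptor destabilises. It argued that the change from cyanate to isocyanate should release energy, and it inferred that the barrier would come out below that of an unactivated shift of the allyl vinyl ether kind. For the geometry, the forecaster expected the new bond to nitrogen to be still long, since the nitrogen of a near-linear unit would attack with little directionality. The breaking bond to oxygen was expected to be stretched to roughly the same distance, perhaps slightly shorter. The forecaster judged that making and breaking would be balanced against each other, and it concluded that the transition state would be central.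

Now we go through it ourselves, starting from what is drawn. N1-C7 forms and O9-C4 breaks. C4-C2 rises to a double bond, and C2-C7 drops to a single bond. In the cyanate group, C8-O9 rises to a double bond, and the triple bond of the nitrogen end becomes the double bond of the isocyanate. The reacting atoms N1, C8, O9, C4, C2 and C7 close a ring of six atoms at the transition state, with the ketone carbonyl s-cis to the forming C4-C2 double bond.

We take the breaking bond as our starting question: how far has the oxygen moved away from C4? The optimised minimum has O9-C4 at 1.46 Å at the reactant end of the path, and the saddle point has O9-C4 at 1.94 Å at the transition state. Against that number, the forecast of 1.98 Å for O9-C4 is 0.04 Å longer than the calculated value and counts as a hit.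

Then the other side of the ring, where nitrogen reaches for the methylene end. There we find N1-C7 at 2.58 Å, to be set beside N1-C7 at 1.44 Å at the product end of the path. The blind forecast of 2.10 Å for N1-C7 at the transition state is 0.48 Å shorter than the calculated value.

Distances are one measure; how much bonding stands behind them is another. A word on terms: by bond order is meant the Wiberg bond order in the IAO basis, by charge the IAO charge, at B3LYP-D3(BJ)/def2-SVP. On that measure O9-C4 has made 54% of its change in bond order at the transition state, whereas N1-C7 has made 13% of its change in bond order. Making and breaking are thus less balanced than the forecaster expected, with breaking ahead. The two carbon-carbon bonds of the allyl part show a bond order of 1.30 for C4-C2 and a bond order of 1.65 for C2-C7. The motion across the saddle has a single imaginary frequency of 266i cm-1, and in it O9-C4 makes up 57% of the stretching of the two forming and breaking bonds in the imaginary mode. As for the course of the whole path, the path has a single stage, and along the path N1-C7 lags behind O9-C4.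

Now we need energies, and with them a convention: unless something else is named, an energy here is an electronic energy at PBE0-D3(BJ)/def2-TZVP on geometries from B3LYP-D3(BJ)/def2-SVP in the gas phase, and a barrier is counted from the minimum at the reactant end of the path. Between the two ends the calculation gives a reaction energy in electronic energy between the minima at the two ends of the path at PBE0-D3(BJ)/def2-TZVP//B3LYP-D3(BJ)/def2-SVP in the gas phase that comes to -38.5 kcal/mol. How high is the climb out of the cyanate minimum, and how does it vary with the functional? On one and the same set of geometries, the barrier in electronic energy above the minimum at the reactant end of the path in the gas phase, always with the saddle point and the minima on both sides as optimised at B3LYP-D3(BJ)/def2-SVP, comes to 11.7 kcal/mol at B3LYP-D3(BJ)/def2-SVP, 11.1 kcal/mol at B3LYP/6-31G(d), 17.2 kcal/mol at ωB97M-V/def2-TZVP, 18.4 kcal/mol at ωB97X-D/def2-SVP and 13.6 kcal/mol at PBE0-D3(BJ)/def2-TZVP. On the height, then, the blind forecast of 21.0 kcal/mol for the barrier in electronic energy above the minimum at the reactant end of the path at PBE0-D3(BJ)/def2-TZVP//B3LYP-D3(BJ)/def2-SVP in the gas phase lies 7.4 kcal/mol over the calculated value.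

What remains is where the saddle point sits along the path. Across the pair of bonds, on average the two forming and breaking bonds stand at 33% of their change in bond order at the transition state. The blind forecast that the transition state would be central does not hold: the saddle point is early.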